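`N#C[C:2]#[N+:6][O-:9].O=C[C:7](Cl)=[CH2:5]`

The atoms at which the bonds change make up a ring of five at the transition state: C2, N6 and O9 from `N#C[C:2]#[N+:6][O-:9]`, and C5 and C7 from `[CH2:5]=[C:7](Cl)C=O`. In the first partner C2 bears a cyano group and is drawn with a triple bond to N6, which carries the formal positive charge; O9, at the other end of the three-atom unit, carries the formal negative one. In the second partner C5 is a methylene end, and C7 holds both a chlorine atom and the aldehyde group. The product `N#CC1=NO[C@](Cl)(C=O)C1` is a five-membered heterocycle. Written with its labels, the reaction is `N#C[C:2]#[N+:6][O-:9].O=C[C:7](Cl)=[CH2:5]>>N#C[C:2]1=[N:6][O:9][C@:7](Cl)(C=O)[CH2:5]1`.

Two bonds form: C2-C5 is a new bond between carbon atoms, and O9-C7 closes the ring at the substituted carbon. As drawn, C2-N6 drops to a double bond and C5-C7 drops to a single bond. The structures alone leave several things open. Where on the path does the transition state lie? Do the two new bonds change together or one after the other? How high is the climb, and where does the energy stand once the ring is closed?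

Any statement about the progress of a bond needs a convention, and here the bond orders are of Wiberg's kind, in the IAO basis and the charges are IAO charges. On the position of the saddle point, the transition state lies at 24% of the stretch of the path in which the bonds change. The sequence of the two ring-closing bonds is settled in the same analysis: along the path O9-C7 lags behind C2-C5.

For the energies, energies are given in electronic energy at B3LYP-D3(BJ)/def2-SVP in the gas phase, unless something else is named, and a barrier is counted from the complex of the two partners. The optimised saddle point stands for a barrier in electronic energy above the complex of the two partners at B3LYP-D3(BJ)/def2-SVP in the gas phase that comes to 12.4 kcal/mol. A single-point evaluation on the same geometry yields a barrier in electronic energy above the complex of the two partners at ωB97M-V/def2-TZVP//B3LYP-D3(BJ)/def2-SVP in the gas phase that comes to 14.9 kcal/mol.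

Beyond the saddle point, the quantities to look at are the two distances across the ring and their bond orders, read side by side. The calculation finds that at 48% of the stretch of the path in which the bonds change the electronic energy at B3LYP-D3(BJ)/def2-SVP in the gas phase is 1.8 kcal/mol above the complex of the two partners, with C2-C5 at 1.75 Å (bond order 0.76), O9-C7 at 2.34 Å (0.33).

What remains to be inspected is the end of the stretch, where both contacts can be compared with the single bonds drawn in the heterocycle, and where the energy of the closed ring can be set against the starting complex. In the computed path, at 100% of that stretch the energy is -30.8 kcal/mol, with C2-C5 at 1.51 Å (bond order 0.98), O9-C7 at 1.53 Å (0.86).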